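We begin with what stays put on both sides of the step: a six-membered ring with its carbonyl and one ring hydrogen on nitrogen, fused to a five-membered ring that carries a methyl and a propyl chain, and the thiophene ring hanging from that core. Here is the step on the board: `[Rh+2:3]<-1<-2<-3<-4(<-[c-]5([c]4([c]3(C)[c]2([c]51C)C)C)C)([O:5]C(=[O:2])C)<-[n:4]1c(-c2csc[cH:6]2)[nH]c(=O)c2n(C)nc(CCC)c12>>[Rh+2:3]1<-2<-3<-4<-5(<-[n:4]6c7c(n(nc7CCC)C)c(=O)[nH]c6-c6[c:6]1csc6)(<-[c]1([c]5([c]2([c]4(C)[c-]31C)C)C)C)<-[O:5]=C(C)[OH:2]`. Behind both geometries and energies stands a neural network potential named OrbMol v2. An arrow shows a ligand atom that lends electrons to the metal, and neighbouring carbons with arrows are held side-on as one unit. Reading the metal from the left side, we find three ligands. At the start Rh3 bears pentamethylcyclopentadienyl and acetate. The third ligand is the core itself, attached through N4. The whole carries one positive charge overall, and the counterion was left out. Now we look for what moves. The thiophene ring sits on the core carbon next to N4, and C6 is the thiophene carbon beside that junction, with H6 on it. The free carbonyl oxygen of the acetate is O2. By the drawing, Rh3-C6 and H6-O2 form, and C6-H6 breaks. The change drawn is a metalation of an aromatic carbon by rhodium, with the proton passed to a bound carboxylate. On the product side we trace a new five-membered ring through Rh3, C6, two carbons and N4, and we see acetic acid resting on the metal through O5.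

The drawing leaves some things open. How far must the metal travel to reach C6? Where is H6 in the transition state, and does it travel in a line? Does O5 stay on Rh3 throughout? What does the passage cost?

We take the metal and its target carbon first. At the transition state Rh3-C6 is 2.25 Å; it is 3.18 Å before the step and 2.04 Å after the step. Then we follow the travelling hydrogen. C6-H6 is 1.08 Å before the step and 1.28 Å at the saddle. H6-O2 goes from 1.36 Å at the saddle to 0.99 Å after the step. The angle C6-H6-O2 measures 169° at the saddle point. Next come the atoms that stay attached. At the transition state Rh3-O5 reads 2.10 Å; it is 2.01 Å before the step and 2.18 Å after the step. Rh3-N4 passes from 2.14 Å through 2.17 Å at the saddle to 2.17 Å. Around the metal we read two angles. At the transition state the angle O5-Rh3-C6 comes to 98°. The angle N4-Rh3-C6 is 76° in the transition state and 78° after the step.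

Now we turn to the energies. OrbMol v2 approximates ωB97M-V/def2-TZVPD; a small network trained at this level on like steps corrected the electronic energies. Electronic energies include no zero-point energy, and a hydrogen moves in this step. The measure is gas-phase electronic energy, from the starting minimum. The path crosses a saddle point 6.4 kcal/mol above the start. One initial conformer underlies the barrier. The barrier is counted from the form with one free carboxylate arm, not from the chelate. Counted from the start, the final form is 10.7 kcal/mol lower. That is where our board stops. The other steps of the cycle were left out.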